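In `[BH3-:7][NH3+:4].Fc1ccccc1[C:6](C1CC1)=[O:3]>>[BH2:7][NH2:4].Fc1ccccc1[C@H:6](C1CC1)[OH:3]`, the carbonyl carbon C6 carries a cyclopropyl group and a fluorinated benzene ring, and the fluorine stands on the ring carbon next to the one bonded to C6. O3 is joined to C6 by the double bond and holds no hydrogen. The partner is ammonia borane, with three hydrogens on B7 and three on N4, a formal minus charge drawn on boron and a formal plus charge drawn on nitrogen. H7 is one of the hydrogens on B7, and H4 is one of those on N4. B7 and N4 are bonded to each other, so H7 and H4 stand on neighbouring atoms. C6 and O3 are bonded to each other, so the two atoms that take up these hydrogens are neighbours as well. The labels then assign the two transfers: H7 passes from B7 to C6, and H4 passes from N4 to O3. The carbonyl group becomes a secondary alcohol as drawn. C6 holds the former H7, the hydroxyl oxygen O3, the cyclopropyl group and the fluorinated ring, and the product is drawn with one configuration at that carbon. The other product has two hydrogens on B7 and two on N4, and its drawing bears no formal charges. Both transfers belong to one reaction step, and the drawings leave one question open: how high is its barrier?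

Energies are electronic, at B3LYP-D3(BJ)/def2-SVP; the barrier is counted from the complex of the two partners; each number in a solvent rests on single points at the gas-phase geometries and is set against the gas phase; 0.5 kcal/mol or less counts as about the same. For this transfer of H7 and H4, the calculation arrives at a barrier of 13.7 kcal/mol in the gas phase. Acetonitrile raises the barrier by 4.0 kcal/mol in the conductor-like model and raises it by 5.5 kcal/mol in SMD. Toluene raises the barrier by 2.2 kcal/mol in the conductor-like model and raises it by 2.5 kcal/mol in SMD. Of the two solvents in the conductor-like model, acetonitrile gives the higher barrier, by 1.8 kcal/mol. By charge is meant the IAO charge. The named atoms are boron B7, nitrogen N4, the carbonyl carbon C6, the carbonyl oxygen O3 and the transferred hydrogens H7 and H4: the H4-O3 and H7-C6 bonds form, the H4-N4 and B7-H7 bonds break, C6-O3 drops to a single bond, and B7-N4 is drawn as a single bond on both sides. At the transition state the named atoms bear 0.13 e less charge, signs aside, than at the reactant end of the path. Of every 100 steps computed alike whose named atoms bear over 0.10 e less charge, signs aside, at the transition state, acetonitrile in the conductor-like model lowers the barrier in 31, leaves it about the same in 35 and raises it in 34: this step is one of the 34 with the higher barrier; in SMD acetonitrile raises this step's barrier.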